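Groups near the reacting atoms, straight from the drawing of `CN(C)[C@@H]1[C@@H](C#N)[C@@H:8]2[CH:5]=[CH:3][C@H:2]1[N:1]=[N:7]2>>CN(C)[C@@H]1[C@@H](C#N)[CH:8]=[CH:5][CH:3]=[CH:2]1.[N:1]#[N:7]`: a dimethylamino group sits on the carbon next to C2, a cyano group sits on the carbon next to C8, and C2 and C8 each carry one hydrogen. Those two substituted carbons are neighbours. The reactant contains a six-membered carbon ring. Note to self: C2 and C8 are joined three ways, through the two substituted carbons, through C3 and C5, which share a double bond, and through N1 and N7, which share a double bond as well. The nitrogen pair is what leaves: C2-N1 and N7-C8 break, and N1-N7 rises to a triple bond in free dinitrogen. On the carbon side, C2-C3 and C8-C5 rise to double bonds, and C5-C3 drops to a single bond. The organic product is a six-membered carbon ring with two conjugated double bonds. C2 and C8 now each bear a hydrogen and a double bond to carbon where the nitrogen used to be.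

For this reaction's class there is a card (a summary in numbers, counted over reactions of one class), made from 30 reactions that we computed ourselves; as drawn, each is a retro-Diels-Alder loss of dinitrogen from the bridged adduct of an azine and an alkene or allene; all of them start from the adduct of 3-methyl-1,2,4,5-tetrazine, pyridazine or a 1,2,4-triazine, and a monosubstituted alkene, an (E)-1,2-disubstituted alkene, a 1,1-disubstituted alkene or a cyclopropene; in all they have 13 to 15 non-hydrogen atoms. A barrier counts from the minimum at the reactant end of the path; all energies are electronic, at ωB97M-V/def2-TZVP//B3LYP-D3(BJ)/def2-SVP in the gas phase. With 10.2 kcal/mol as their median, eight of ten of the card's barriers fall between 9.3 kcal/mol and 12.6 kcal/mol. Tried on its own members, each left out in turn, the median of the others misses the calculated barrier by 1.1 kcal/mol on the mean; 83% of these estimates lie within two kcal/mol. This reaction's own estimate, made without it, is 10.2 kcal/mol. This reaction's calculated barrier is 8.9 kcal/mol. Held against the range that eight in ten of the card's barriers fill, this barrier lies under its lower end. The estimate is 1.3 kcal/mol too high; this miss is about as large as the card's mean error, 1.1 kcal/mol. For the two breaking bonds the card keeps two counts: one of the shorter and one of the longer in each reaction; at the saddle point, in eight of ten of the card's reactions the shorter breaking bond (C2-N1 here) measures between 1.77 Å and 1.81 Å; the card's estimate is 1.80 Å, the calculated length 1.80 Å; in eight of ten of the card's reactions the longer breaking bond (N7-C8 here) measures between 1.83 Å and 1.88 Å; the card's estimate is 1.84 Å, the calculated length 1.83 Å.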